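Notes on this step, as drawn: `[CH:2](CN(C(=O)c1ccc(cc1Cl)Cl)c1c(C(=O)NCCC)n(C)n[c:6]1)=[CH2:1]>>O=C(N1c2[c:6]([CH2:1][CH:2]C1)nn(c2C(=O)NCCC)C)c1c(Cl)cc(cc1)Cl`.

C6 is the radical carbon of the pyrazole ring, with a ring nitrogen on one side and, on the other, the ring carbon that carries the amide nitrogen. That nitrogen bears the dichlorobenzoyl group and the allyl group. C1 is the terminal methylene of the allyl group, and C2 is its internal carbon. The C1-C6 bond forms and C1-C2 turns into a single bond, which leaves the unpaired electron on C2 in the product as drawn.

Read left to right, the step is a six-membered ring closure by an aryl radical onto an allyl group.

From these structures the forecaster reasoned that a sigma radical on the ring should be very reactive. It reasoned that trading this radical and a weak pi bond for a strong carbon-carbon sigma bond should release much energy, so the transition state should be early and the forming bond long. The forecaster expected the tether's reach to the far alkene carbon to raise the barrier above that of a simple intermolecular addition. The forecaster thought the outward splay of substituents on the five-membered ring would make the closure harder. The forecaster argued that the twisted amide should help pre-organise the allyl group. Freezing a few rotors should add a little in free energy.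

Now the geometries. The alkene carbons show C1-C2 at 1.32 Å at the reactant end of the path. The computed structure has C1-C6 at 2.30 Å at the transition state, beside C1-C2 of length 1.35 Å at the transition state. The guess of 2.30 Å for C1-C6 turned out right to the printed digit. Next comes a C1-C6 distance of 1.50 Å at the path's product end, beside C1-C2 of length 1.49 Å at the end of the path.

How high does the barrier lie? For the energies, counting starts at the starting minimum, in gas-phase free energy (low modes after Grimme, 298 K, 1 atm). The source of both geometries and energies is OrbMol v2, which is a neural network potential. This step has an 8.0 kcal/mol barrier. The blind guess of 9.5 kcal/mol for the barrier turned out 1.5 kcal/mol too high. The path was followed from a single starting conformer.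

Where does the step finish? The computation shows a reaction energy of -38.9 kcal/mol, from start to end of the path. The potential approximates ωB97M-V/def2-TZVPD.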